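Which bonds between the labelled atoms have to be made and broken in `C[Si](C)(C)C[C:6](=[CH2:1])[CH-:8][N+:7]#[C:5]C>>C[Si](C)(C)C[C:6]1=[CH:8][N:7]=[C:5](C)[CH2:1]1`? The step drawn here, read from left to right, is a 1,5-electrocyclisation of a C-vinyl nitrile ylide.

One bond has to be made: C5-C1, which joins C5 to the methylene end C1. As drawn, no bond breaks outright. Three drawn bonds change their order. C8-C6 rises to a double bond. C6-C1 drops to a single bond. C5-N7, a triple bond in the reactant, is a double bond in the product. C8-N7 is drawn as a single bond on both sides.

What stands at these atoms in the reactant? The reactant is an open chain with two formal charges. N7 carries the formal positive charge and C8 the formal negative charge. C8 bears one hydrogen and links N7 to C6. C5 is bonded to N7 by the triple bond and bears a methyl group. C6 is bonded to C1 by the double bond and bears a methylene group, which in turn carries the trimethylsilyl group. C1 is the open end of the chain and bears two hydrogens.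

Which groups stay out of the changing bonds? The methyl group on C5 and the silylated methylene group on C6 are attached in the same way on both sides of the arrow.

What is new in the product? The chain has closed to a five-membered ring of C1, C5, N7, C8 and C6, and the product carries no formal charges. In that ring C1 is a methylene carbon between C5 and C6.

Gas phase, electronic energies, barriers from the reactant at its lowest located minimum; the geometries come from B3LYP-D3(BJ)/def2-SVP.

The barrier of this step: 14.1 kcal/mol at M06-2X/def2-TZVP; 11.1 kcal/mol at ωB97M-V/def2-TZVP; the move, -3.0 kcal/mol. Of its class 66 steps are computed alike: for them that move has a median of -2.8 kcal/mol, and eight of ten lie between -3.2 kcal/mol and -2.6 kcal/mol: this step lies inside that span. What to allow for on a next step of this class computed alike: 0.4 kcal/mol around the barrier at M06-2X/def2-TZVP with the class's median added, as in eight of ten or more of these steps. For this step the sum is 11.3 kcal/mol and the barrier at ωB97M-V/def2-TZVP 11.1 kcal/mol: 0.2 kcal/mol apart, within the allowance; taken as it is, the barrier at M06-2X/def2-TZVP misses that at ωB97M-V/def2-TZVP by 3.0 kcal/mol; this step is itself among the 66 steps counted.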